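`COc1ccc([C:2]2=[CH:8][CH2:9][C:5](=[O:7])[C@@H:4]2C)cc1>>COc1ccc(/[C:2]([CH:8]=[CH2:9])=[CH:4]\C)cc1.[C-:5]#[O+:7]`

`CC[C:2]1=[CH:8][CH2:9][C:5](=[O:7])[C@@H:4]1C>>CC/[C:2]([CH:8]=[CH2:9])=[CH:4]\C.[C-:5]#[O+:7]`

One class holds both reactions shown: taken from left to right as drawn, either one is a cheletropic loss of carbon monoxide from a cyclic ketone to a diene.

Both the 4-methoxyphenyl member and the ethyl member start from the same core: a five-membered cyclic ketone with one carbon-carbon double bond in the ring and a methyl group on a ring carbon next to the carbonyl. Reading the labels, the ring runs C2, C8, C9, C5, C4 and back to C2. C5 is the carbonyl carbon, double-bonded to O7, C4 carries the methyl group, and the ring double bond lies between C8 and C2.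

On the right-hand side, each member has two separate molecules: an open-chain diene and carbon monoxide. Two bonds break, C9-C5 and C4-C5, and the ring is gone. C5 and O7 now form carbon monoxide, drawn with a triple bond, a negative formal charge on C5 and a positive one on O7. In the diene, C8-C2 drops to a single bond, C9-C8 rises to a double bond, and C2-C4 rises to a double bond.

The one group changed is the one on C2: 4-methoxyphenyl in the 4-methoxyphenyl member, ethyl in the ethyl member. On both sides it sits directly on C2, an atom whose bonds change. On the left-hand side, C2 is a ring carbon; on the right-hand side, it is an inner carbon of the diene. C2 is bonded to C4, one end of the broken C4-C5 bond, and to C8, the neighbour of C9 in the broken C9-C5 bond.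

A difference of 1.0 kcal/mol or less is too close to call; above that, the lower reaction energy is the more negative or less positive one; the structures of reactants and products were optimised once, in the gas phase, and both media use them; only the medium changes; the reaction energies stay electronic and at B3LYP-D3(BJ)/def2-SVP; for both members the reaction energy is taken between the separate, relaxed molecules of the two sides, right-hand side less left-hand side.

In the gas phase the 4-methoxyphenyl member shows a reaction energy of 31.0 kcal/mol, the ethyl member one of 30.0 kcal/mol; neither is named as the lower, since 1.0 kcal/mol is too close to call.

Taken in a conductor-like polarizable continuum model of acetonitrile, the reaction energy is 33.4 kcal/mol in the 4-methoxyphenyl member's case and 31.9 kcal/mol in the ethyl member's, so that the ethyl member lies 1.5 kcal/mol lower.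

Run the ethyl member's reaction forwards and the 4-methoxyphenyl member's backwards, on paper: the energy of that exchange is the ethyl member's reaction energy less the 4-methoxyphenyl member's.

The shifts from the gas phase to the conductor-like model of acetonitrile are +2.4 kcal/mol (the 4-methoxyphenyl member) and +1.9 kcal/mol (the ethyl member); the difference between the two changes by 0.5 kcal/mol, from -1.0 kcal/mol to -1.5 kcal/mol.

The count for this class covers 320 pairs built from 264 reactions: one reaction energy shifts by 2.3 kcal/mol and a pair's difference by 0.4 kcal/mol (median sizes); in eight pairs out of ten the difference changes by 0.9 kcal/mol at most; ranking is possible in the gas phase for 192 pairs: in the conductor-like model of acetonitrile the ranking comes out the same in 175, opposite in none, too close to call in 17; this pair was itself counted.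

If a further pair from the class is to be judged, carry the difference in the gas phase over unchanged; eight times out of ten the difference in the conductor-like model of acetonitrile lies within 0.9 kcal/mol of that; the ranking is kept in 175 of 192 ranked pairs; one reaction energy alone shifts by 2.3 kcal/mol in the median, at least double the 0.4 kcal/mol of a difference; what is measured is the change of medium, not the error of the continuum model.

This pair's own difference changes by 0.5 kcal/mol between the two settings, within the rule's 0.9 kcal/mol; no ranking can be given in the gas phase; in the conductor-like model of acetonitrile the ethyl member is the lower.

How often such an estimate holds was counted on some computed cases of the class; for further cases it may hold less often.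

The gas-phase reaction energies are better taken from ωB97M-V/def2-TZVP, which on the same geometries gives +25.6 kcal/mol for the 4-methoxyphenyl member and +25.8 kcal/mol for the ethyl member. In acetonitrile, by the same solvent shifts as above, they become +28.0 kcal/mol for the 4-methoxyphenyl member and +27.7 kcal/mol for the ethyl member, so there the two reaction energies are too close to rank.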